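The phenoxy member: `C[C:2](=[S:5])[O:7][c:8]1ccccc1Oc1ccccc1>>C[C:2]([S:5][c:8]1ccccc1Oc1ccccc1)=[O:7]`. The acetyl(methyl)amino member: `CC(=O)N(C)c1cccc[c:8]1[O:7][C:2](C)=[S:5]>>CC(=O)N(C)c1cccc[c:8]1[S:5][C:2](C)=[O:7]`.

Taken from left to right as drawn, each of the two reactions is a 1,3 shift of an aryl group from oxygen to sulfur in O-aryl thiono compounds.

Single change between the two structures: one ring substituent. The phenoxy member carries a phenoxy group where the acetyl(methyl)amino member carries an acetyl(methyl)amino group.

Left-hand side, both members: a benzene ring whose C8 is bonded to O7, with O7 bonded to C2, and C2 bearing a methyl group and a double bond to S5. Right-hand side, both members: C8 is bonded to S5, S5 is bonded to C2, and C2 bears the methyl group and a double bond to O7. So the right-hand side has C8-S5, a bond absent on the left, and C8-O7 is gone. O7-C2 rises to a double bond, and C2-S5 drops to a single bond.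

Now the group. On both sides it sits on the ring carbon next to C8, ortho to it, so it stands next to an atom whose bonds change. In the phenoxy member, the atom attached to that ring carbon is an ether oxygen bonded to a second benzene ring. In the acetyl(methyl)amino member, it is a nitrogen bearing a methyl group and an acetyl group. The neighbouring C8 holds O7 on the left-hand side and S5 on the right-hand side.

Which member has the lower, that is the more negative, reaction energy is said only for differences above 1.0 kcal/mol; the structures of reactants and products were optimised once, at B3LYP-D3(BJ)/def2-SVP, and both levels use them; right-hand side less left-hand side, taken between the reactant and the product, each at its lowest located minimum: that is either member's reaction energy; what is compared throughout is the electronic reaction energy in the gas phase.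

The reaction energies at M06-2X/def2-TZVP are -11.6 kcal/mol (the phenoxy member) and -10.5 kcal/mol (the acetyl(methyl)amino member); the difference comes to 1.1 kcal/mol, and the lower value belongs to the phenoxy member.

The phenoxy member has a reaction energy of -13.3 kcal/mol at ωB97M-V/def2-TZVP, the acetyl(methyl)amino member one of -12.1 kcal/mol, so that the phenoxy member lies 1.2 kcal/mol lower.

Subtracting the phenoxy member's reaction energy from the acetyl(methyl)amino member's gives the energy of a formal exchange: the acetyl(methyl)amino member's reaction forwards, the phenoxy member's backwards.

As the level changes, the phenoxy member's reaction energy shifts by -1.7 kcal/mol, the acetyl(methyl)amino member's by -1.6 kcal/mol; the difference was +1.1 kcal/mol and becomes +1.2 kcal/mol: a change of 0.1 kcal/mol.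

Within the class (160 counted pairs from 145 reactions), by size, reaction energies shift by 1.3 kcal/mol in the median and differences change by 0.1 kcal/mol; eight in ten differences change by no more than 0.2 kcal/mol; of 52 pairs with a lower member at M06-2X/def2-TZVP, that member is still the lower at ωB97M-V/def2-TZVP in 50, the other one in none, and the call is too close in 2; this pair was itself counted for the class.

On a further pair from this class, the difference at M06-2X/def2-TZVP serves as the estimate at ωB97M-V/def2-TZVP, to within 0.2 kcal/mol eight times out of ten; the lower member stays the lower in 50 of 52 pairs that can be ranked; a difference changes by 0.1 kcal/mol in the median, a reaction energy on its own shifts by 1.3 kcal/mol: at least twice as much; the counts compare one setting with the other and give no verdict on either level.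

In this pair the difference changes by 0.1 kcal/mol, within the rule's 0.2 kcal/mol; the phenoxy member stays the lower member, at M06-2X/def2-TZVP and at ωB97M-V/def2-TZVP.

How often such an estimate holds was counted on some computed cases of the class; for further cases it may hold less often.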